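The bonds to make and break are read off `C[N-:5][N+:9]#[C:2]C(F)(F)F.N#CC[CH:7]=[CH2:6]>>C[N:5]1[N:9]=[C:2](C(F)(F)F)[C@H:7](CC#N)[CH2:6]1`: C2-C7 and N5-C6 form. As drawn, from left to right, this step is a 1,3-dipolar cycloaddition of a nitrile imine to an alkene. On the left stand two molecules. The nitrile imine is a chain of three heavy atoms, N5, N9 and C2: N5 bears a methyl group and a formal negative charge, N9 bears a formal positive charge, and C2 bears a trifluoromethyl group and is triply bonded to N9. The alkene is a nitrile as well: its double bond C7-C6 ends in a methylene carbon, C6, while C7 bears a hydrogen and a cyanomethyl group. The new bond C2-C7 joins the trifluoromethyl-bearing carbon to the substituted alkene carbon, and the new bond N5-C6 joins the methylated nitrogen to the methylene end. No connection between two atoms is lost in the drawing; C2-N9 drops to a double bond and C7-C6 drops to a single bond. On the right stands one neutral molecule, free of formal charges, whose five-membered ring runs N5, N9, C2, C7, C6. C7 is a stereocentre there, with one configuration drawn. The energies are electronic, in the gas phase; a reaction energy is the difference between the separate, relaxed molecules of the two sides; one set of geometries, optimised at B3LYP-D3(BJ)/def2-SVP, serves both levels. At B3LYP/def2-SVP this step's reaction energy is -64.0 kcal/mol; at B3LYP-D3(BJ)/def2-SVP it is -71.2 kcal/mol: a shift of -7.2 kcal/mol. For this class (323 counted steps), the median shift is -7.1 kcal/mol and eight of ten fall between -9.2 kcal/mol and -5.6 kcal/mol; this step, one of those counted, lies inside that span. Given a further step of the class, the estimate of the reaction energy at B3LYP-D3(BJ)/def2-SVP is the value at B3LYP/def2-SVP less 7.1 kcal/mol; the margin is 2.1 kcal/mol, that span's farthest reach from its median; it is the shift's spread that the margin measures: how near either level comes to the true value is another matter. Applied to this step, the rule turns -64.0 kcal/mol into -71.1 kcal/mol (less 7.1 kcal/mol); at B3LYP-D3(BJ)/def2-SVP the calculation gives -71.2 kcal/mol; the difference, 0.1 kcal/mol, is inside the margin.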